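Take what the forecaster could see: the drawn structures, the bonds that change, the level and the medium, and not one number of the calculation. You have the same drawing in front of you: `C(c1onc(c1)NC(=O)Nc1cc(ccc1)Oc1c[n:1]cc(Cl)n1)(C)(C)C.C=C[CH2:4][Br:8]>>c1c(nc(Cl)c[n+:1]1[CH2:4]C=C)Oc1cccc(c1)NC(Nc1cc(on1)C(C)(C)C)=O.[Br-:8]`. What happens here is a substitution of halide by a pyridine-type nitrogen. In the substrate, N1 sits in a six-membered ring with a second ring nitrogen, and that ring also carries a chlorine and an ether oxygen. The oxygen joins it to a benzene ring, and a urea links that benzene ring to an isoxazole. In the allyl bromide, C4 bears the bromine and stands next to the vinyl group. N1-C4 forms and C4-Br8 breaks, so two neutral reactants give a ring cation and bromide.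

What would you say about the barrier? The forecaster pictured N1 attacking C4 from the far side of the bromine. It reasoned that turning two neutral partners into an ion pair would be costly with nothing there to stabilise the charges. The second ring nitrogen and the chlorine should draw electron density from N1, and the forecaster judged N1 a poor nucleophile. The neighbouring vinyl group should help a little through overlap with the bonds changing at C4. The forecaster reached its barrier by balancing the weak nucleophile against this allylic help. The forecaster expected the carbon-bromine bond to be stretched well beyond its normal length at the saddle point. It expected the forming bond to be substantially developed but short of a finished bond.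

Now for the calculation. The source of both geometries and energies is OrbMol v2 (a neural network potential). For everything that comes next, gas-phase electronic energy is meant, counted from the complex of the two partners, unless said otherwise. So how high is the step? The climb comes out as a barrier of 32.6 kcal/mol, and the blind forecast of 27.0 kcal/mol for the barrier lay 5.6 kcal/mol too low. One initial conformer lies behind the barrier.

What does the transition state look like? For the angle at C4, the optimised structure has N1-C4-Br8 at 165° at the saddle. Next come charge and bonding, and here Wiberg bond orders and charges are from GFN2-xTB. The substrate has given up charge at the saddle point, and the allyl bromide has taken up charge at the transition state. The two changing bonds show an N1-C4 bond order of 0.40 at the transition state and a C4-Br8 bond order of 0.37.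

Now the lengths, and you can begin with the bond that breaks. The computed geometries give C4-Br8 measuring 1.96 Å at the path's start, against C4-Br8 measuring 2.63 Å in the transition state. The guess of 2.50 Å for C4-Br8 turned out 0.13 Å too short. And the bond that forms? The calculation gives N1-C4 measuring 1.49 Å at the product end, against N1-C4 measuring 1.91 Å at the saddle. The guess of 1.95 Å for N1-C4 turned out 0.04 Å too long. The potential imitates ωB97M-V/def2-TZVPD.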